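I begin where the forecaster began. The forecaster thought of a carbene carbon meeting a hydrogen molecule. To the forecaster the charges drawn on oxygen and carbon were only one way of writing a hydroxycarbene. It pictured a lone pair on the carbon and an empty orbital beside it. The forecaster reasoned that the oxygen feeds its own lone pair into that empty orbital. The alkyl chain with its methyl group and its two amino groups was thought to be a spectator.

Next, the approach. The forecaster pictured the hydrogen molecule coming in side-on toward the empty orbital and giving electron density to the carbon. It reasoned that the carbon lone pair would then reach for the other hydrogen while the bond between the hydrogens lengthens. One contact between carbon and hydrogen should therefore be closer than the other at the saddle point. The forecaster assumed that the closer one would involve Ha.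

Then the height. The forecaster argued that donation from oxygen would mute the appetite of the carbon for electrons, so the climb should exceed that of a plain alkyl carbene. It expected the climb to stay moderate, since the forecaster judged the reaction to run strongly toward a saturated alcohol. From that same release of energy the forecaster inferred an early transition state. The bond between the hydrogens should then be only somewhat stretched, and the new bond to Ha should still be long.

Now I read the structures myself. The whole step is `[H]/[O+:4]=[C-:5]\C(C)C(N)N.[H][H]>>CC(C(N)N)[CH2:5][OH:4]`. I need names, and partner A is `[H]/[O+:4]=[C-:5]\C(C)C(N)N`, which bears O4 and C5, and partner B is `[H][H]`, which bears Ha and Hb. C5-Ha forms. C5-Hb forms. Ha-Hb breaks. C5, Ha and Hb make a ring of three atoms at the transition state, and O4 stands outside it.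

I start with geometry. What does the hydrogen molecule look like on the way in? The path begins with Ha-Hb measuring 0.77 Å at the reactant end of the path. At the top, the optimised structure has Ha-Hb measuring 1.01 Å at the transition state. On that stretch, the forecast of 1.00 Å for Ha-Hb was 0.01 Å too short, which counts as a hit.

Then the carbon contacts. The saddle point shows C5-Ha measuring 1.26 Å. The forecast of 1.40 Å for C5-Ha was 0.14 Å too long, which counts as a hit. What about the other hydrogen? I set the two side by side: C5-Ha at the transition state, 1.26 Å, is shorter than C5-Hb, 1.99 Å. For scale, the path ends with C5-Ha measuring 1.12 Å at the product end of the path and C5-Hb measuring 1.10 Å.

Is this a true saddle point? The structure carries a single imaginary frequency of 927i cm-1. I ask what moves in that mode, and of the stretching of the three forming and breaking bonds in the imaginary mode, Ha-Hb makes up 51%.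

Now energy. I fix the convention: what follows is electronic energy at ωB97M-V/def2-TZVP on geometries from B3LYP-D3(BJ)/def2-SVP in the gas phase wherever nothing else is named, with each barrier counted from the separated molecules. I want to know where the cost sits, and the decomposition says that the 1.8 kcal/mol of electronic energy to distort partner A, the 15.8 kcal/mol of electronic energy to distort partner B and the electronic interaction energy of -7.9 kcal/mol between them add up to the barrier of 9.7 kcal/mol in electronic energy above the separated molecules at B3LYP-D3(BJ)/def2-SVP in the gas phase. That was the level of the geometries. A second functional on the same structures yields a barrier of 19.0 kcal/mol in electronic energy above the separated molecules at M06-2X/def2-TZVP//B3LYP-D3(BJ)/def2-SVP in the gas phase. The value I commit to is a barrier of 17.8 kcal/mol in electronic energy above the separated molecules at ωB97M-V/def2-TZVP//B3LYP-D3(BJ)/def2-SVP in the gas phase. As for the height, the blind forecast of 18.0 kcal/mol for the barrier in electronic energy above the separated molecules at ωB97M-V/def2-TZVP//B3LYP-D3(BJ)/def2-SVP in the gas phase was 0.2 kcal/mol too high, which counts as a hit.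

One question is left: where along the change does the top stand? I need a measure for that: the charges are IAO charges and the bond orders are of Wiberg's kind, in the IAO basis, at B3LYP-D3(BJ)/def2-SVP. Bond by bond, Ha-Hb has covered 63% of the way to its product bond order at the transition state, and C5-Ha has covered 62% of the way to its product bond order. For the remaining contact, C5-Hb has covered 48% of the way to its product bond order. Over the set, on average the three forming and breaking bonds stand at 57% of their change in bond order. The blind forecast that the transition state would be early does not hold: the transition state is central.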